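From `CC(=O)[N-:4][N+:2](C)=[CH2:8].COC[CH:3]=[CH2:9]>>COC[C@@H:3]1[CH2:8][N:2](C)[N:4](C(C)=O)[CH2:9]1`: the bonds to make are C8-C3 and N4-C9; nothing comes apart outright, but C8-N2 drops to a single bond and C3-C9 drops to a single bond.

As drawn, from left to right, this step is a 1,3-dipolar cycloaddition of an azomethine imine to an alkene.

The left-hand molecule, `[CH2:8]=[N+:2](C)[N-:4]C(C)=O`, has a three-atom chain running C8, N2, N4, and the formal charges sit on that chain: plus on N2, minus on N4. C8 is a methylene end, drawn double-bonded to N2. A methyl group stands on N2, and an acetyl group stands on N4, the atom that takes up the new bond to C9.

The alkene, `[CH2:9]=[CH:3]COC`, has two different ends. C9 is a terminal methylene, while C3 carries the methoxymethyl group, which makes C3 the substituted alkene carbon. The new bond from C8 therefore goes to the substituted end, and the one from N4 goes to the unsubstituted end.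

On the right stands one neutral molecule, `COC[C@@H:3]1[CH2:8][N:2](C)[N:4](C(C)=O)[CH2:9]1`, a saturated five-membered ring with two adjacent nitrogens, a pyrazolidine. The formal charges of the left-hand molecule are gone from the drawing. C3, now a ring carbon, is drawn as a defined stereocentre with the methoxymethyl group on it.

Throughout this class two molecules become one; everything here is at B3LYP-D3(BJ)/def2-SVP in the gas phase, the geometries and harmonic frequencies too; the two reaction energies told here are taken between the separate, relaxed molecules of the two sides, as the product side's energy less the reactant side's; free energies are for ideal gases at 298.15 K, each species at 1 atm.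

This step's reaction energy: -49.8 kcal/mol in electronic energy, -30.9 kcal/mol in free energy; the correction is +18.9 kcal/mol.

Two molecules end as one, so free motion has turned into vibration: the entropy term alone comes to +14.8 kcal/mol; beside the entropy term stands +4.1 kcal/mol of zero-point energy and thermal enthalpy.

For the 22,021 computed steps of whatever class in which two molecules become one, the largest with 28 non-hydrogen atoms, around a median of +18.1 kcal/mol, four in five of the corrections lie from +16.1 kcal/mol to +19.7 kcal/mol; for a similar step of a class not counted here: add 18.1 kcal/mol to its electronic reaction energy; margin 2.0 kcal/mol. That count is mostly of cycloadditions, though, and a whole class of any kind can lie outside its margin, often at about 15 kcal/mol.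

In this one class 238 steps are counted: median correction +18.7 kcal/mol, four fifths of them between +17.7 kcal/mol and +19.7 kcal/mol; the step told here stands inside that range.

With the class known, add 18.7 kcal/mol to a further step's electronic reaction energy to get the one in free energy, with a margin of 1.0 kcal/mol, that range's farthest reach from its median; the margins told here describe the correction's spread, not the reaction energy's accuracy.

For this step the count of molecules alone leads to -31.7 kcal/mol, the calculation to -30.9 kcal/mol: a gap of 0.8 kcal/mol, inside the count's margin of 2.0 kcal/mol.

The class's rule on this step: -49.8 kcal/mol plus 18.7 kcal/mol gives -31.1 kcal/mol, 0.2 kcal/mol from the computed -30.9 kcal/mol, inside the class's margin of 1.0 kcal/mol; of the two the class's rule lands nearer.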